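Start with the groups on the reacting atoms, and read them off this reaction as drawn: `C[C:1](=O)[O:2]/[CH:5]=[CH:8]\[C:7](c1cccc(F)c1)=[O:6]>>C[C:1](=O)[O:6]/[C:7](c1cccc(F)c1)=[CH:8]\[CH:5]=[O:2]`. As drawn, from left to right, this step is a 1,5-shift of an acyl group between the two oxygens of an enol ester of a 1,3-dicarbonyl compound.

What do you see on the left? C1 is the carbonyl carbon of an acetyl group: it carries a methyl group and a doubly bonded oxygen, and its third bond goes to O2. O2 is the ester oxygen, the link between C1 and C5. C5 bears one hydrogen and a double bond to C8, and C8 bears one hydrogen as well. The stereo marks draw that double bond as cis, with O2 on C5 and C7 on C8 on the same side.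

And at the other end of the chain? C7 is a ketone carbon. It bears O6 as its carbonyl oxygen, C8, and a phenyl ring with a fluorine meta to C7. You now have the two oxygens, O2 and O6, with the three carbons C5, C8 and C7 between them.

Which bonds change? O6-C1 forms, a new bond from the ketone oxygen to the acyl carbon, and O2-C1 breaks. The chain between the two oxygens changes as well. C5-O2 rises to a double bond, and C8-C5 drops to a single bond. C7-C8 rises to a double bond, and O6-C7 drops to a single bond.

What is new in the product? The acetyl group stands on O6, C7 bears O6 and the aryl ring beside its double bond to C8, and C5 is an aldehyde carbon with O2 as its carbonyl oxygen.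

Both barriers count from the reactant at its lowest located minimum, at B3LYP-D3(BJ)/def2-SVP in the gas phase, with geometries and harmonic frequencies of that level; in this class one molecule passes through the saddle point. Zero-point energy is what a molecule's vibrations keep at absolute zero; a barrier takes in its change from starting point to saddle point. In electronic energy 13.4 kcal/mol, with zero-point energy 12.9 kcal/mol: this reaction's correction comes to -0.5 kcal/mol. Four in five of 213 counted reactions of the class show a correction from -0.9 kcal/mol to -0.3 kcal/mol, median -0.5 kcal/mol. What to try on a further reaction of the class: take off 0.5 kcal/mol, allow a margin of 0.4 kcal/mol; at least four cases in five stayed inside that. Here: 13.4 kcal/mol less 0.5 kcal/mol leaves 12.9 kcal/mol, against 12.9 kcal/mol computed: 0.0 kcal/mol apart, inside the margin.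

How often such an estimate holds was counted on some computed cases of the class; for further cases it may hold less often.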